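`COC[C@@]1(C)C[C@:4]2(C)[N:6]=[CH:7][C@H:1]1[N:9]=[N:2]2>>COC[C@@]1(C)C[C:4](C)=[N:6][CH:7]=[CH:1]1.[N:9]#[N:2]`

`C[C@]1(C=O)C[C@:4]2(C)[N:6]=[CH:7][C@H:1]1[N:9]=[N:2]2>>C[C@]1(C=O)C[C:4](C)=[N:6][CH:7]=[CH:1]1.[N:9]#[N:2]`

The pair shown is made of two reactions of a single class: each time, from left to right as drawn, a retro-Diels-Alder loss of dinitrogen from the bridged adduct of an azine and an alkene or allene.

The methoxymethyl member and the formyl member share one bridged core on the left-hand side. Bridgehead carbons C1 and C4 are joined by three bridges of two atoms each: the nitrogen pair N2 and N9, the pair N6 and C7, and a carbon bridge made of a methylene and a ring carbon with no hydrogen on it. The right-hand side of each reaction holds two molecules: a six-membered ring with one nitrogen, and dinitrogen. The dinitrogen is made of N2 and N9, and the ring nitrogen is N6. In both reactions C4-N2 breaks and N9-C1 breaks. C4-N6 rises to a double bond, C1-C7 rises to a double bond, and C7-N6 drops to a single bond. N2-N9 rises to a triple bond. The changed group is a methoxymethyl group in the methoxymethyl member and a formyl group in the formyl member. On the left-hand side it stands on the hydrogen-free ring carbon, which is bonded to C1 and separated from C4 by the methylene. On the right-hand side it stands on that same carbon, next to C1 in the six-membered ring.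

The structures of reactants and products were optimised once, at B3LYP-D3(BJ)/def2-SVP, and their harmonic frequencies come from that level too; what is compared throughout is the reaction energy at B3LYP-D3(BJ)/def2-SVP in the gas phase; one definition serves both members: right-hand side less left-hand side, taken between the separate, relaxed molecules of the two sides; a difference of 1.0 kcal/mol or less is too close to call; above that, the lower reaction energy is the more negative or less positive one; zero-point correction means adding, for each molecule, the energy that its harmonic vibrations keep at absolute zero.

Taken in electronic energy, the reaction energy is -32.2 kcal/mol in the methoxymethyl member's case and -34.1 kcal/mol in the formyl member's; the formyl member's reaction energy is the lower of the two, by 1.9 kcal/mol.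

In the zero-point-corrected energy the reaction energy of the methoxymethyl member is -36.3 kcal/mol and that of the formyl member -38.0 kcal/mol; the two differ by 1.7 kcal/mol, with the formyl member the lower.

The difference, the formyl member's reaction energy less the methoxymethyl member's, is itself a reaction energy: that of a formal exchange, the formyl member's reaction run forwards and the methoxymethyl member's run backwards.

From electronic energy to the zero-point-corrected energy, -4.1 kcal/mol is the shift of the methoxymethyl member's reaction energy and -3.9 kcal/mol that of the formyl member's: the difference goes from -1.9 kcal/mol to -1.7 kcal/mol, a change of 0.2 kcal/mol.

For this class the count runs over 416 pairs, which draw on 385 reactions: the median shift of a reaction energy is 4.1 kcal/mol in size, the median change of a difference 0.1 kcal/mol; eight in ten differences change by 0.2 kcal/mol or less; of 191 pairs with a lower member in electronic energy, that member is still the lower in the zero-point-corrected energy in 183, the other one in none, and the call is too close in 8; this pair is one of the pairs counted for the class.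

For one more pair from the class, the difference in electronic energy is kept as the estimate in the zero-point-corrected energy, with 0.2 kcal/mol either way covering eight cases out of ten; the ranking is kept in 183 of 191 ranked pairs; one reaction energy alone shifts by 4.1 kcal/mol in the median, at least double the 0.1 kcal/mol of a difference; the 0.2 kcal/mol reflects how the differences scatter, not how accurate the harmonic treatment is.

Held against that rule, this pair's difference changes by 0.2 kcal/mol, within the rule's 0.2 kcal/mol; the formyl member stays the lower member, in electronic energy and in the zero-point-corrected energy.

How often such an estimate holds was counted on some computed cases of the class; for further cases it may hold less often.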